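I begin at the reactant end of the path, with the structures and nothing else. The reaction as drawn is `CN(C[CH:4]=[CH2:8])[CH:1]([OH:3])[CH3:9]>>CN(C[CH:4]([CH3:8])[CH3:9])[CH:1]=[O:3]`. I take the left side. C1 carries O3, and H3 sits on O3. C1 also carries the methyl carbon C9 and the nitrogen. The nitrogen holds a methyl group and a methylene group. That methylene leads to C4, and C4 has a double bond to the terminal carbon C8.

Now the right side. C1 is still on the nitrogen, and it has a double bond to O3. C9 is gone from C1 and stands on C4. C8 has become a methyl group, and H3 is one of its hydrogens.

I write down the changes one at a time. C8-H3 forms. C4-C9 forms. O3-H3 breaks. C9-C1 breaks. C1-O3 rises to a double bond. C4-C8 drops to a single bond. That is two bonds formed and two broken. H3 leaves O3 for C8. C9 leaves C1 for C4. Going round the atoms involved, I count O3, H3, C8, C4, C9 and C1. At the transition state, the reacting atoms form a ring of six atoms.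

The path has a single stage. I fix my terms now. For energies, unless something else is named, an energy here is an electronic energy at B3LYP-D3(BJ)/def2-SVP in the gas phase, and a barrier is counted from the minimum at the reactant end of the path. For bonds, by bond order is meant the Wiberg bond order in the IAO basis.

I put my eye on H3 and C9, the two atoms that change partners. 2% into the stretch of the path in which the bonds change, the electronic energy at B3LYP-D3(BJ)/def2-SVP in the gas phase stands at 31.3 kcal/mol above the minimum at the reactant end of the path; C8-H3 is 1.81 Å long (bond order 0.06), C4-C9 is 2.48 Å long (0.02), O3-H3 is 0.97 Å long (0.80), C9-C1 is 1.70 Å long (0.94).

Where, on the way of H3 from O3 to C8, does the transition state lie? The transition state lies at 42% of the stretch of the path in which the bonds change.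

How far have the bonds gone there? The four forming and breaking bonds have made 53% of their change in bond order at the transition state, on average: by that measure (under 40% early, over 60% late) it is central; where it lies on the way, in per cent of the stretch, is another measure.

I set C8-H3 beside C4-C9: which has come further at the transition state? At the transition state, C8-H3 is further along than C4-C9.

Now O3-H3 beside C9-C1: which has come further there? At the transition state, O3-H3 is further along than C9-C1.

How high is the barrier to that transition state? The calculation finds a barrier in electronic energy above the minimum at the reactant end of the path at B3LYP-D3(BJ)/def2-SVP in the gas phase that comes to 80.2 kcal/mol. Beside it stands a barrier in electronic energy above the minimum at the reactant end of the path at ωB97M-V/def2-TZVP//B3LYP-D3(BJ)/def2-SVP in the gas phase that comes to 86.2 kcal/mol.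

I look at H3 and C9 once again, on the far side of the transition state. 50% into the stretch of the path in which the bonds change, the electronic energy at B3LYP-D3(BJ)/def2-SVP in the gas phase stands at 77.9 kcal/mol above the minimum at the reactant end of the path; C8-H3 is 1.15 Å long (bond order 0.74), C4-C9 is 2.25 Å long (0.51), O3-H3 is 1.57 Å long (0.16), C9-C1 is 2.03 Å long (0.41).

The point at 50% of that stretch is not the path's end: its energy stands 112.3 kcal/mol above the minimum at the product end of the path. The calculation gives a reaction energy in electronic energy between the minima at the two ends of the path at B3LYP-D3(BJ)/def2-SVP in the gas phase that comes to -34.4 kcal/mol.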